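Take the drawing and read off with me which groups sit at the reacting atoms: `C[C@@H:3](C1OCCO1)[C:8](=O)[CH:7]=[N+:4]=[N-:5]>>C[C@@H:3](C1OCCO1)[CH:7]=[C:8]=O.[N:4]#[N:5]`. As drawn, from left to right, this step is a Wolff rearrangement.

What stands on the left? One molecule, a ketone whose carbonyl carbon, C8, has two carbon neighbours, C3 on one side and C7 on the other. What does C3 carry? A hydrogen, a methyl group and a dioxolane ring, attached through the ring carbon that lies between the two oxygens. That ring has five members: three carbons and two oxygens. And C7? It carries a hydrogen and the diazo group, with N4 bound to C7 and N5 at the end of the chain. The drawing puts a formal plus charge on N4 and a formal minus charge on N5. Besides its two carbon neighbours, C8 bears the carbonyl oxygen.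

Which bonds change? Two bonds break: C3-C8 breaks, and C7-N4 breaks. One new bond forms, C3-C7, so C3 ends up attached to the carbon that carried the diazo group. C8-C7, a single bond on the left, rises to a double bond. N4-N5 is drawn double on the left and triple on the right. What happens to the groups on C3? Their bonds stand on neither list of changes: the methyl group, the hydrogen and the dioxolane ring all stay on C3. The stereo mark at C3 reads the same on both sides, with C7 in the place of C8.

On the right you have two molecules: dinitrogen, `[N:4]#[N:5]`, with the formal charges gone from N4 and N5, and the ketene `C[C@H:3]([CH:7]=[C:8]=O)C1OCCO1`, in which C8 holds double bonds to C7 and to oxygen, and C7 bears C3 and one hydrogen.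

In this class one molecule passes through the saddle point; level, geometries and harmonic frequencies: B3LYP-D3(BJ)/def2-SVP; an ideal gas, 298.15 K, 1 atm; barriers count from the reactant at its lowest located minimum. From electronic to Gibbs free energy a barrier adds three changes: zero-point energy, thermal enthalpy, and entropy times minus the temperature. A correction of -6.3 kcal/mol leads from 43.2 kcal/mol in electronic energy to 36.9 kcal/mol in free energy. By itself the entropy term is -3.3 kcal/mol: on one molecule's way to the saddle point, translation and nearly all rotation stay as they were. Over 104 counted reactions of the class: a median of -4.9 kcal/mol, -5.6 kcal/mol to -3.6 kcal/mol for four in five; here it lies under that range. What to try on a further reaction of the class: take off 4.9 kcal/mol, allow a margin of 1.3 kcal/mol; at least four cases in five stayed inside that. For this reaction the median correction gives 38.3 kcal/mol, the computed barrier 36.9 kcal/mol: a gap of 1.4 kcal/mol, outside the margin.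

How often such an estimate holds was counted on some computed cases of the class; for further cases it may hold less often.

B3LYP-D3(BJ)/def2-SVP puts this step's electronic barrier too high: on the same geometries ωB97M-V/def2-TZVP gives 31.6 kcal/mol.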